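`[F:7][C:6][F:9].CC(C)(c1ccc(F)cc1)[C:5]#[CH:4]`

Read the bonds to be made and broken, from C6 to C4 and from C6 to C5, off the reaction as drawn: `[F:7][C:6][F:9].CC(C)(c1ccc(F)cc1)[C:5]#[CH:4]>>CC(C)(c1ccc(F)cc1)[C:5]1=[CH:4][C@:6]1([F:7])[F:9]`. As drawn, from left to right, this step is an addition of a singlet carbene to an alkyne (a cyclopropene forms).

The carbene, `[F:7][C:6][F:9]`, has three atoms: C6 stands in the middle, bonded to F7 and to F9 and to nothing else. It is neutral and carries no formal charge, and as drawn C6 has two bonds, where the same carbon has four in the product.

The alkyne, `[CH:4]#[C:5]C(C)(C)c1ccc(F)cc1`, has its triple bond at the end of the chain. C4 is the terminal carbon and bears one hydrogen. C5 is the inner alkyne carbon and bears a quaternary carbon, which has no label. That quaternary carbon holds two methyl groups and a benzene ring, and the ring has a fluorine atom para to the quaternary carbon. This ring fluorine is a separate atom from F7 and F9. No bond at the methyl groups or at the benzene ring changes in this step.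

On the left, C6 is bonded to neither alkyne carbon. C6-C4 forms and C6-C5 forms in the same step, and C6 supplies the carbon end of both. The two ends of the triple bond differ as drawn, so the two new bonds run to unlike carbons. No bond breaks in the drawing, and every atom on the left appears again on the right. C4-C5 remains a bond, and from a triple bond it becomes a double bond.

What is new in the product, `CC(C)([C:5]1=[CH:4][C:6]1([F:7])[F:9])c1ccc(F)cc1`, is a three-membered ring of C4, C5 and C6, with the double bond inside it and with F7 and F9 both on the saturated ring carbon C6.

B3LYP-D3(BJ)/def2-SVP for energies, geometries and harmonic frequencies alike, ideal gases at 298.15 K and 1 atm each; in this class two molecules meet at the saddle point, and barriers count from the separated molecules. A Gibbs free energy of activation adds to the electronic barrier the changes in zero-point energy, thermal enthalpy and, times minus the temperature, entropy. A correction of +11.9 kcal/mol leads from 5.7 kcal/mol in electronic energy to 17.6 kcal/mol in free energy. By itself the entropy term is +11.6 kcal/mol: two molecules that moved freely are one unit at the saddle point, and that motion is now vibration. In the 35 reactions counted for this class the median correction is +11.8 kcal/mol, four in five from +10.7 kcal/mol to +12.3 kcal/mol; here it lies inside that range. Adding 11.8 kcal/mol to the electronic barrier of each of these reactions gave the one in free energy to within 1.1 kcal/mol in at least four cases in five: the margin to keep. Here: 17.5 kcal/mol by the sum, 17.6 kcal/mol by the calculation: 0.1 kcal/mol apart, inside the margin.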